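What can be read off the drawings before any number? Both reactions use the same aldehyde, `[O:5]=[CH:9]c1cc(F)cc(F)c1`. The partner is `CS[CH:8]=[C:4]=O` in the methylthio member and `O=[C:4]=[CH:8]F` in the fluoro member, and the one group that varies stands on C8. Each product, such as `CS[C@H:8]1[C:4](=O)[O:5][C@@H:9]1c1cc(F)cc(F)c1`, is drawn with a four-membered ring. The new bonds are C8-C9 and C4-O5. So the change sits on an atom that gains a bond, and that atom is joined directly to C4, the other ketene carbon.

What could one group on C8 do to the barrier? The forecaster reasoned that the fluoro group would pull electron density out of the ketene and make C4 easier for O5 to attack. The forecaster argued that sulfur would donate a lone pair into the ketene and make C4 less electrophilic. It expected the small size of the fluoro group to help at the forming C8-C9 bond. It thought that any help from sulfur for charge on C8 would arrive late along the path. The forecaster concluded that the fluoro member would have the lower barrier, and it guessed a figure for the gap.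

The level is ωB97M-V/def2-TZVP//B3LYP-D3(BJ)/def2-SVP in the gas phase and the energies are given in electronic energy, unless something else is named; a barrier is counted from the separated molecules. Now the order of the two barriers. The blind forecast that the fluoro member would have the lower barrier holds: the barrier in electronic energy above the separated molecules at ωB97M-V/def2-TZVP//B3LYP-D3(BJ)/def2-SVP in the gas phase for the methylthio member, 20.8 kcal/mol, is higher than that for the fluoro member, 11.3 kcal/mol. How wide is the gap between them? The barrier in electronic energy above the separated molecules at ωB97M-V/def2-TZVP//B3LYP-D3(BJ)/def2-SVP in the gas phase of the methylthio member lies 9.5 kcal/mol above that of the fluoro member. The blind forecast of 2.0 kcal/mol for the gap by which the fluoro member would lie below the other, both barriers taken in electronic energy above the separated molecules at ωB97M-V/def2-TZVP//B3LYP-D3(BJ)/def2-SVP in the gas phase, came out 7.5 kcal/mol too small.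

Now for the transition states. The group stands on C8. The next bond to ask about is C8-C9, and the plain question is how long it is. C8-C9 at the transition state of the methylthio member, 2.67 Å, is longer than that bond at the transition state of the fluoro member, 2.57 Å. For a second measure, the bond orders are of Wiberg's kind, in the IAO basis, at B3LYP-D3(BJ)/def2-SVP. How far has C8-C9 come by that measure? The share of its change in bond order that C8-C9 has made at the transition state of the fluoro member, 19%, and that at the transition state of the methylthio member, 15%, are about the same.

What of C4-O5, the bond at the neighbour of C8? C4-O5 at the transition state of the methylthio member, 1.71 Å, is shorter than that bond at the transition state of the fluoro member, 1.76 Å. By bond order, the share of its change in bond order that C4-O5 has made at the transition state of the fluoro member, 40%, is smaller than that at the transition state of the methylthio member, 48%. Inside the methylthio member, how do the two bonds stand? C4-O5 is further along than C8-C9 at the transition state of the methylthio member. Where on the path do these saddle points stand? The transition state is early in both members.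

Where does the step end? The reaction energy in electronic energy between the separate, relaxed molecules of the two sides at ωB97M-V/def2-TZVP//B3LYP-D3(BJ)/def2-SVP in the gas phase for the methylthio member, -29.8 kcal/mol, is higher than that for the fluoro member, -42.1 kcal/mol. What does the geometry's own method say of the barriers? The barrier in electronic energy above the separated molecules at B3LYP-D3(BJ)/def2-SVP in the gas phase for the methylthio member, 12.6 kcal/mol, is higher than that for the fluoro member, 5.9 kcal/mol.

Does the C8-C9 distance at the transition state go along with the barrier here?

In this pair the lower barrier in electronic energy above the separated molecules at ωB97M-V/def2-TZVP//B3LYP-D3(BJ)/def2-SVP in the gas phase goes with the shorter C8-C9 distance at the transition state.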